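A forecast made from the drawings alone had the structures, the bonds that change, the level and the medium in view; it had no computed number, neither an energy nor a length. The reaction as drawn is `O=C1O[C@@H](C[C@@H]1[C:6](C(O)=O)=[CH2:9])CCCCCC.[N:8]([CH2:5])(C)C>>[C@@H]1(CCCCCC)C[C@@H](C(=O)O1)[C:6](C(=O)O)[CH2:9][CH2:5][N:8](C)C`. C6 bears the carboxylic acid group and the five-membered lactone ring, and C9 is the methylene carbon joined to it. In the other reactant C5 carries the unpaired electron and is bonded to N8, which bears two methyl groups. C9-C5 forms and C9-C6 becomes a single bond, and the product carries the unpaired electron on C6. What happens here is an addition of a carbon radical at the methylene end of an alkene that bears a carbonyl group.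

The forecaster reasoned that the nitrogen lone pair would donate into the singly occupied orbital on C5 and make this radical strongly nucleophilic. It reasoned that the acid group would lower the acceptor orbital of the alkene. The forecaster argued that the polarities should match and that charge transfer should reduce an intrinsic barrier that was small to begin with. The forecaster judged that the new radical on C6 would be stabilised by delocalisation into the acid carbonyl. The forecaster reasoned that attack on C9 would avoid the substituted carbon, so the lactone ring and the hexyl chain should have little effect. The forecaster reasoned that trading a pi bond for a stronger sigma bond should make the step strongly exothermic. The transition state was therefore expected to be early, with C9-C5 long and the alkene only slightly pyramidalised. The forecaster reasoned that part of the attraction between the partners would be given up as the radical carbon turned toward C9, so the barrier should not vanish. The forecaster concluded with one figure for the barrier and one for C9-C5 at the saddle.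

The neural network potential OrbMol v2 gave geometries and energies. Throughout, values are gas-phase electronic energy, counted from the complex of the two partners. The step comes with a -20.1 kcal/mol reaction energy, from one end of the path to the other. The two partners face a barrier of 2.4 kcal/mol. The blind guess of 5.0 kcal/mol for the barrier was 2.6 kcal/mol too high. One arrangement and conformer of the partners was followed, and a lower one may exist.

Now the geometry, picture by picture. The reactant side has a C9-C6 distance of 1.33 Å in the path's first minimum and N8-C5 measuring 1.38 Å at the reactant end of the path. The product side has C9-C6 at 1.48 Å at the path's end and N8-C5 measuring 1.45 Å at the path's product end, along with C9-C5 of length 1.56 Å in the path's last minimum. The saddle point has C9-C6 at 1.35 Å at the saddle and N8-C5 measuring 1.36 Å at the saddle. For the forming bond, the same structure shows a C9-C5 length of 2.46 Å at the saddle. The forecast of 2.35 Å for C9-C5 turned out 0.11 Å too short. The potential stands in for ωB97M-V/def2-TZVPD.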